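The bonds to be made in `C[CH:3](NN[CH:8]=[O:4])[OH:7]>>C[C:3](NN[CH2:8][OH:4])=[O:7]` are C8-H3 and O4-H7; the bonds to be broken are C3-H3 and O7-H7. The class of this step gathers steps that start from one molecule, drawn from two public data sets and recomputed alike, in each of which, as here, a carbon-hydrogen bond forms, a hydrogen-oxygen bond forms, a carbon-hydrogen bond breaks, a hydrogen-oxygen bond breaks, a carbon-oxygen single bond becomes a double bond and a carbon-oxygen double bond becomes a single bond. Of a structure only the changing bonds, and which of them have an atom in common, decide on membership; 10 non-hydrogen atoms is the largest member's size. The reactant, `C[CH:3]([OH:7])NN[CH:8]=[O:4]`, is an open chain built on two linked nitrogen atoms. One nitrogen carries a formyl group, in which C8 bears one hydrogen atom and a double bond to O4. The other nitrogen carries C3, a saturated carbon with four different groups on it: that nitrogen, a methyl group, the hydrogen H3 and the hydroxyl oxygen O7, which bears H7. Two nitrogen atoms separate C3 from C8, and every reacting atom belongs to this one molecule. H3 passes from the carbon C3 to the carbon C8, and H7 passes from the oxygen O7 to the oxygen O4. At the saddle point, C3, H3, C8, O4, H7 and O7 form a ring of six atoms. C3-O7 rises to a double bond and C8-O4 drops to a single bond. In the product, `C[C:3](=[O:7])NN[CH2:8][OH:4]`, C3 is the carbon of an acetyl group on one nitrogen, and C8 is the carbon of a hydroxymethyl group on the other, with the former H3 on C8 and the former H7 on O4. The geometries come from B3LYP-D3(BJ)/def2-SVP; the barriers, electronic energies in the gas phase, count from the minimum at the reactant end of the path. At M06-2X/def2-TZVP this step's barrier is 52.8 kcal/mol, at ωB97M-V/def2-TZVP 51.2 kcal/mol: a move by -1.6 kcal/mol. The 80 steps of its class computed alike show -0.9 kcal/mol in the median for that change, eight of ten between -1.5 kcal/mol and -0.3 kcal/mol: this step lies under the lower end of that span. In eight of ten or more of these steps the class's median, added to the barrier at M06-2X/def2-TZVP, gave the barrier at ωB97M-V/def2-TZVP to within 0.6 kcal/mol: on a next step of the class computed alike allow for that much. On this step itself the barrier at M06-2X/def2-TZVP lies 1.6 kcal/mol from the one at ωB97M-V/def2-TZVP; the median added brings it to 51.9 kcal/mol, 0.7 kcal/mol away: outside the allowance. This step belongs to the 80 steps counted.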